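`C=[C:8]([O:4]C)/[C:2](O)=[CH:5]\C`

Start with the ring of four reacting atoms at the saddle point, C2, C5, O4 and C8, and take the reaction as drawn: `C=[C:8]([O:4]C)/[C:2](O)=[CH:5]\C>>C=[C:8]=[C:2](O)[C@H:5](C)[O:4]C`. What changes in this step is this: a carbon-oxygen bond forms, a carbon-oxygen bond breaks, a carbon-carbon single bond becomes a double bond and a carbon-carbon double bond becomes a single bond; the class of this step holds steps that start from one molecule, taken from two public data sets and computed anew, that share one pattern of such changes with it. The sorting looks at the changing bonds and at which of them share an atom, at nothing beyond in the molecule; the members hold up to 10 non-hydrogen atoms.

What are you looking at in the reactant? It is one open chain of five carbons with two double bonds: a methylene end joined to C8, and another double bond between C2 and C5. A single bond between C8 and C2 links the two. Which groups sit at the reacting atoms? C8 bears the methoxy group through O4, C2 bears a hydroxyl group, and C5 bears a methyl group and one hydrogen.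

Which bonds change? C8-O4 breaks, and the new bond C5-O4 forms. Along the carbon chain, C2-C5 drops to a single bond and C2-C8 rises to a double bond. What is new in the product? You now have an allene: C8 carries two double bonds, one to the methylene end and one to C2, and C2 bears its hydroxyl group and a single bond to C5. C5 is a stereocentre that bears the methoxy group through O4, a methyl group and one hydrogen.

B3LYP-D3(BJ)/def2-SVP, gas phase, for energies, geometries and harmonic frequencies alike; in this class one molecule passes through the saddle point, and both barriers count from the minimum at the reactant end of the path. A barrier with zero-point energy is the electronic barrier plus the change in the energy that vibrations retain at absolute zero. In electronic energy the barrier is 83.6 kcal/mol, with zero-point energy 80.2 kcal/mol: this step's correction comes to -3.4 kcal/mol. Four in five of 284 counted steps of the class show a correction from -3.2 kcal/mol to -1.6 kcal/mol, median -2.5 kcal/mol; this step's correction lies under that range. An estimate for a further step of the class: its electronic barrier with 2.5 kcal/mol taken off, give or take 0.9 kcal/mol; at least four counted steps in five bear that out. For this step the median correction gives 81.1 kcal/mol, the computed barrier 80.2 kcal/mol: a gap of 0.9 kcal/mol, inside the margin; the margin is the longer of that range's two sides from the median, so a step beyond the end nearer the median can still lie inside it.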